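This discussion concerns one path of one molecule, and it opens at the reactant end of that path, with an intact five-membered ring. The ring holds two carbons, a nitrogen, a sulfur and an oxygen, and a carbonyl oxygen stands outside it on one of the carbons. The reaction as drawn is `CN(C)C(=O)C(C)(C)[c:3]1[n:1][s:6][c:7](=O)[o:5]1>>CN(C)C(=O)C(C)(C)[C:3]#[N+:1][S-:6].O=[C:7]=[O:5]`. The step drawn here, read from left to right, is a loss of carbon dioxide from a 1,3,4-oxathiazol-2-one to a nitrile sulfide.

Reading the labels round the ring, C3 is bonded to N1, N1 to S6, S6 to C7, C7 to O5, and O5 back to C3. C7 is the carbonyl carbon. C3 carries the side chain: a carbon with two methyl groups and the dimethylamide group, and the drawing leaves this side chain unchanged on both sides of the arrow. Two bonds break as drawn, C3-O5 and S6-C7, and the drawing marks no bond that forms. Cutting the ring at these two places gives two fragments. One is a chain of C3, N1 and S6, with a triple bond drawn between C3 and N1, a formal positive charge on N1 and a formal negative charge on S6. The other is carbon dioxide, holding C7, O5 and the former carbonyl oxygen.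

What the structures leave open concerns energy and timing. For the energies, the level is B3LYP-D3(BJ)/def2-SVP in the gas phase and the energies are given in electronic energy, unless something else is named; a barrier is counted from the minimum at the reactant end of the path. For the bonds, bond orders are Wiberg bond orders in the IAO basis.

Where does the transition state lie on the path? The transition state lies at 46% of the stretch of the path in which the bonds change, and judged by how far the bond changes have come, the transition state is late.

What do C3-O5 and S6-C7 look like at that point? 46% into the stretch of the path in which the bonds change, the electronic energy at B3LYP-D3(BJ)/def2-SVP in the gas phase stands at 31.0 kcal/mol above the minimum at the reactant end of the path; C3-O5 is 2.07 Å long (bond order 0.26), S6-C7 is 2.13 Å long (0.57).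

How high does that point stand? The climb comes out as a barrier of 31.0 kcal/mol in electronic energy above the minimum at the reactant end of the path at B3LYP-D3(BJ)/def2-SVP in the gas phase. Right beside it stands a barrier of 38.0 kcal/mol in electronic energy above the minimum at the reactant end of the path at ωB97M-V/def2-TZVP//B3LYP-D3(BJ)/def2-SVP in the gas phase.

Do C3-O5 and S6-C7 change together or one after the other? Along the path S6-C7 lags behind C3-O5. At the transition state, S6-C7 is less advanced than C3-O5. Bond by bond, C3-O5 is half changed at 29% of the stretch of the path in which the bonds change, and S6-C7 is half changed at 50% of that stretch. Along the path the bonds change in one stage.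

Then the eye goes to the same two bonds, C3-O5 and S6-C7: 97% into the stretch of the path in which the bonds change, the electronic energy at B3LYP-D3(BJ)/def2-SVP in the gas phase stands at 17.1 kcal/mol above the minimum at the reactant end of the path; C3-O5 is 2.54 Å long (bond order 0.02), S6-C7 is 2.68 Å long (0.12).

At 97% of that stretch the path is not yet at its end: the energy there lies 9.4 kcal/mol above the minimum at the product end of the path. The step as drawn carries a reaction energy of 7.7 kcal/mol in electronic energy between the minima at the two ends of the path at B3LYP-D3(BJ)/def2-SVP in the gas phase.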